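Seen cold, with only the structures in hand, the first thing to catch the eye is the trifluoroacetyl group at one end of the three-nitrogen chain: `C/[N:6]=[N+:8](\C)[N-:1]C(=O)C(F)(F)F.C1CC1[CH:4]=[CH2:7]>>C[N:6]1[N:8](C)[N:1](C(=O)C(F)(F)F)[CH2:7][C@H:4]1C1CC1`.

As drawn, from left to right, this step is a 1,3-dipolar cycloaddition of an azimine to an alkene.

Partner A is `C/[N:6]=[N+:8](\C)[N-:1]C(=O)C(F)(F)F`, which bears N1, N6 and N8, and partner B is `[CH2:7]=[CH:4]C1CC1`, which bears C4 and C7.

Reading the drawing, N1 carries the trifluoroacetyl group and the formal minus charge. N8 in the middle carries a methyl group and the formal plus charge, and it is double bonded to N6, which carries the other methyl group. In partner B, C4 bears the cyclopropyl ring and C7 is the bare methylene end. Two new bonds form, N6-C4 and N1-C7. N6-N8 drops to a single bond, and C4-C7 drops to a single bond. The product is a five-membered ring of three nitrogens and two carbons.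

The forecaster reasoned that the trifluoroacetyl group would pull electron density out of N1 and lower the empty orbital of the dipole. The forecaster therefore took that end for the electrophilic one, probably mistakenly, as the electrophilic end of this azimine is more likely N6. The cyclopropyl ring should donate weakly into the alkene and leave the largest coefficient of the filled orbital on C7. The forecaster concluded that N1-C7 would lead. N6-C4 should lag at the more substituted carbon. It expected a clearly uneven but concerted transition state with N1-C7 as the shorter bond.

For the height of the climb, the forecaster reasoned that an unactivated alkene would have to meet an acyl-stabilized dipole that gives up its delocalization on ring closure. Organizing two molecules into one tight array should cost free energy as well. The forecaster judged that the transition state would be central because one bond should be moderately advanced and the other barely begun in an exergonic step.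

Now to the calculation. The saddle point in question is the endo one, with a single imaginary frequency of 337i cm-1. At C4 the optimised structure has an N6-C4 distance of 2.13 Å at the transition state. The forecast of 2.40 Å for N6-C4 is 0.27 Å longer than the calculated value. At the methylene end it has an N1-C7 distance of 2.07 Å. The forecast of 2.15 Å for N1-C7 is 0.08 Å longer than the calculated value and counts as a hit. N1-C7 at the transition state, 2.07 Å, is shorter than N6-C4, 2.13 Å. The closed ring has an N6-C4 distance of 1.46 Å at the product end of the path and an N1-C7 distance of 1.47 Å.

Which way does electron density travel as the partners meet? The frontier orbitals to set side by side are the HOMO of partner B at -6.8 eV at B3LYP-D3(BJ)/def2-SVP and the LUMO of partner A at -2.8 eV at B3LYP-D3(BJ)/def2-SVP. The gap from the HOMO of partner A to the LUMO of partner B at B3LYP-D3(BJ)/def2-SVP, 7.5 eV, is larger than the gap from the HOMO of partner B to the LUMO of partner A at B3LYP-D3(BJ)/def2-SVP, 4.0 eV. Charges are IAO charges and bond orders are Wiberg bond orders in the IAO basis, at B3LYP-D3(BJ)/def2-SVP. Partner B has given up 0.11 e of charge at the transition state, and partner A has taken up 0.11 e of charge at the transition state.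

Next, how far have the bonds come? The two new bonds carry an N6-C4 bond order of 0.40 at the transition state and an N1-C7 bond order of 0.39. Inside the partners, the saddle point has an N6-N8 bond order of 1.32 and a C4-C7 bond order of 1.43. N6-C4 has made 41% of its change in bond order, and N1-C7 has made 40% of its change in bond order. At the transition state, N6-C4 and N1-C7 are about equally far along, with a synchronicity of 1.00 at the transition state. The transition state is thus more even than the forecaster expected. Of the stretching of the two forming bonds in the imaginary mode, N6-C4 makes up 55%. Along the path the bonds change in one stage, and along the path N6-C4 and N1-C7 change together. On average the two forming bonds stand at 40% of their change in bond order at the transition state. The blind forecast that the transition state would be central holds: the saddle point is central.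

That leaves the energies. Energies are given in free energy (harmonic, 1 M) at B3LYP-D3(BJ)/def2-TZVP//B3LYP-D3(BJ)/def2-SVP in the gas phase, unless something else is named, and a barrier is counted from the separated molecules. The balance of the whole step is a -15.2 kcal/mol reaction energy in free energy (harmonic, 1 M) between the separate, relaxed molecules of the two sides at B3LYP-D3(BJ)/def2-TZVP//B3LYP-D3(BJ)/def2-SVP in the gas phase. The climb to the saddle point comes out as a 25.8 kcal/mol barrier in free energy (harmonic, 1 M) above the separated molecules at B3LYP-D3(BJ)/def2-TZVP//B3LYP-D3(BJ)/def2-SVP in the gas phase. The blind forecast of 27.0 kcal/mol for the barrier in free energy (harmonic, 1 M) above the separated molecules at B3LYP-D3(BJ)/def2-TZVP//B3LYP-D3(BJ)/def2-SVP in the gas phase lies 1.2 kcal/mol over the calculated value and counts as a hit. This step's reaction energy is better taken from ωB97M-V/def2-TZVP, which on the same geometries gives -27.0 kcal/mol in free energy.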